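A: What does this step cost? Here it is as drawn: `c1(ccccc1)/C=C\[C@@H]1C[N:5](CCC2CCCCC2)CCC1.Fc1ccc(cc1)[CH2:2][Br:1]>>Fc1ccc([CH2:2][N@+:5]2(CCC3CCCCC3)CCC[C@H](/C=C\c3ccccc3)C2)cc1.[Br-:1]`

B: What class of step is that?

A: The change drawn is a substitution of halide by a tertiary amine.

B: Which bonds change?

A: N5-C2 forms and C2-Br1 breaks. In the product N5 carries four carbons and a formal positive charge, and Br1 is a bromide ion.

B: What stands on the reacting atoms?

A: The substrate, the molecule on the left, holds a six-membered ring with one nitrogen. N5 is that nitrogen, and outside the ring it bears a two-carbon chain capped by a cyclohexyl ring. A phenyl-substituted alkene arm is attached to the ring carbon next but one to N5. C2 is a methylene carbon between Br1 and a benzene ring, and that ring has fluorine para to C2.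

B: How long are the two bonds at the transition state?

A: The optimised structure has 2.01 Å for N5-C2 and 2.60 Å for C2-Br1 in the transition state.

B: And on either side of it?

A: The calculation gives C2-Br1 of length 1.97 Å at the reactant end of the path, and N5-C2 measuring 1.53 Å at the end of the path.

B: What line do N5, C2 and Br1 make at the saddle point?

A: The geometry shows N5-C2-Br1 at 159° at the saddle.

B: What are the bond orders there?

A: Here GFN2-xTB gave the Wiberg bond orders and the charges. The saddle point has N5-C2 with a bond order of 0.35 in the transition state, beside C2-Br1 with a bond order of 0.44.

B: Which partner gives electrons?

A: The substrate has given up charge at the transition state, and the fluorobenzyl bromide has taken up charge at the transition state.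

B: Back to my colleague's opening question, then: what is the cost?

A: Both geometries and energies were produced by OrbMol v2, which is a neural network potential. For the energy, values are gas-phase electronic energy, counted from the complex of both partners, where nothing else is named. The step has a barrier of 24.9 kcal/mol. The path was traced from one initial conformer. The potential was built to copy ωB97M-V/def2-TZVPD.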